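`CC(C)(C)O[C:6](=[CH2:9])[CH2:8][Se@@:7](C)=[O:1]`

Both reactants carry a selenium atom, Se7, on the methylene carbon C8, and Se7 also bears a methyl group and the oxygen O1. C8 is bonded to C6, and C6 is joined by a double bond to the methylene end C9. The tert-butoxy member is drawn as `C=C(C[Se@@](C)=O)OC(C)(C)C`, and the 4-methoxyphenyl member as `C=C(C[Se@@](C)=O)c1ccc(OC)cc1`. For the first of these, the step is drawn as `CC(C)(C)O[C:6](=[CH2:9])[CH2:8][Se@@:7](C)=[O:1]>>CC(C)(C)O[C:6]([CH2:9][O:1][Se:7]C)=[CH2:8]`. C9-O1 forms and C8-Se7 breaks, C6-C8 rises to a double bond, and C9-C6 and Se7-O1 each drop to a single bond. The reacting atoms form a ring of five atoms at the transition state.

The one change is the group on C6. This atom is not among those whose drawn bonds form or break, yet it is bonded directly to C9, where the new bond forms, and to C8, where a bond breaks.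

The forecaster reasoned that the tert-butoxy group would push density mainly onto C9. It expected this to make C9 a poorer acceptor for the attacking oxygen. The forecaster argued that conjugation would stabilize the tert-butoxy reactant and that part of this stabilization would be lost at the transition state. The 4-methoxyphenyl group was thought to be a weaker partner that would stabilize the delocalized allyl fragment at the transition state at least as well as in the reactant. The forecaster concluded that the 4-methoxyphenyl member should have the lower barrier, and it guessed how wide the gap would be.

The level here is ωB97M-V/def2-TZVP//B3LYP-D3(BJ)/def2-SVP in the gas phase and the kind of energy electronic energy, save where another is named; a barrier is measured from the reactant at its lowest located minimum. The blind forecast that the 4-methoxyphenyl member would have the lower barrier holds: the barrier in electronic energy above the reactant at its lowest located minimum at ωB97M-V/def2-TZVP//B3LYP-D3(BJ)/def2-SVP in the gas phase for the tert-butoxy member, 23.6 kcal/mol, is higher than that for the 4-methoxyphenyl member, 18.4 kcal/mol. On the width of the gap, the blind forecast of 2.5 kcal/mol for the gap by which the 4-methoxyphenyl member would lie below the other, both barriers taken in electronic energy above the reactant at its lowest located minimum at ωB97M-V/def2-TZVP//B3LYP-D3(BJ)/def2-SVP in the gas phase, came out 2.7 kcal/mol too small. Set member against member, the barrier in electronic energy above the reactant at its lowest located minimum at ωB97M-V/def2-TZVP//B3LYP-D3(BJ)/def2-SVP in the gas phase of the 4-methoxyphenyl member lies 5.2 kcal/mol below that of the tert-butoxy member.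

Each transition state can now be taken bond by bond. Bond orders are Wiberg bond orders in the IAO basis and charges are IAO charges, at B3LYP-D3(BJ)/def2-SVP. For the forming bond, C9-O1 at the transition state of the tert-butoxy member, 2.16 Å, is longer than that bond at the transition state of the 4-methoxyphenyl member, 2.12 Å. For the breaking bond, C8-Se7 at the transition state of the tert-butoxy member, 2.56 Å, is longer than that bond at the transition state of the 4-methoxyphenyl member, 2.48 Å. Within the tert-butoxy member, at the transition state of the tert-butoxy member, C9-O1 is less advanced than C8-Se7, and the transition state of the tert-butoxy member is central. For the aryl partner, the transition state of the 4-methoxyphenyl member is early.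

The charges on the reacting atoms come next. At the methylene end, the charge on C9 at the transition state of the tert-butoxy member, -0.21 e, is more negative than that at the transition state of the 4-methoxyphenyl member, -0.17 e. At selenium, the charge on Se7 at the transition state of the tert-butoxy member, 0.73 e, is more negative than that at the transition state of the 4-methoxyphenyl member, 0.76 e. The two members are about the same in the charge on C8 and the charge on O1, all at the transition state. At the end of the step, the reaction energy in electronic energy between the reactant and the product, each at its lowest located minimum at ωB97M-V/def2-TZVP//B3LYP-D3(BJ)/def2-SVP in the gas phase for the tert-butoxy member, -12.8 kcal/mol, and that for the 4-methoxyphenyl member, -13.6 kcal/mol, are about the same.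

Does the C8-Se7 distance at the transition state go along with the barrier here?

In this pair the lower barrier in electronic energy above the reactant at its lowest located minimum at ωB97M-V/def2-TZVP//B3LYP-D3(BJ)/def2-SVP in the gas phase goes with the shorter C8-Se7 distance at the transition state.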